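`C/[CH:1]=[CH:4]/[N-:7][N+:5]#[C:3]c1ccc(F)cc1`

In this step a methyl group and a hydrogen stand on C1, a single hydrogen on C4, and a para-fluorophenyl ring on C3, as the drawing shows: `C/[CH:1]=[CH:4]/[N-:7][N+:5]#[C:3]c1ccc(F)cc1>>C[C@@H:1]1[CH:4]=[N:7][N:5]=[C:3]1c1ccc(F)cc1`. As drawn, from left to right, this step is a 1,5-electrocyclisation of an N-vinyl nitrile imine.

The reactant is an open chain with formal charges on two neighbouring nitrogens. C1 and C4 are joined by a double bond, and C4 is bonded to N7, which carries the negative charge. N7 is bonded to N5, which carries the positive charge, and N5 is joined to C3 by a triple bond. The two ends of this chain are C1 and C3.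

The product is a neutral ring of five atoms, in the sequence C1, C4, N7, N5, C3. The one new bond is C3-C1, and it closes the ring. No bond is gone outright from the drawing, and the other differences lie in bond order. C4-C1 drops to a single bond. N7-C4 rises to a double bond. C3-N5, triple in the reactant, is double in the product. In the product C1 is a stereocentre, drawn with one defined configuration, and it is the only ring atom with no double bond. C3 now bears the fluorophenyl ring on a ring carbon.

Reaction energies are differences between the reactant and the product, each at its lowest located minimum; the comparison is of electronic energies in the gas phase; one set of geometries, optimised at B3LYP-D3(BJ)/def2-SVP, serves both levels. This step's reaction energy is -37.0 kcal/mol at B3LYP-D3(BJ)/def2-SVP and -49.9 kcal/mol at ωB97M-V/def2-TZVP; that is a shift of -12.9 kcal/mol. Within the class, over 153 counted steps, the same change of level shifts the reaction energy by -11.4 kcal/mol in the median, by -12.7 kcal/mol to -10.4 kcal/mol in eight of ten; among those counted, this step lies under that span. On a further step of the class, the estimate of the reaction energy at ωB97M-V/def2-TZVP is the value at B3LYP-D3(BJ)/def2-SVP less 11.4 kcal/mol, usually to within 1.3 kcal/mol, that span's farthest reach from its median; the margin is on the shift between the two levels alone, not on how accurate either level is. On this step: -37.0 kcal/mol less 11.4 kcal/mol gives -48.4 kcal/mol; the value computed at ωB97M-V/def2-TZVP is -49.9 kcal/mol; the two values lie 1.5 kcal/mol apart, outside the margin; if the 11.4 kcal/mol is left out, the gap comes to 12.9 kcal/mol.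

How often such an estimate holds was counted on some computed cases of the class; for further cases it may hold less often.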